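Notes to self, on one oxygen transfer. All the forecaster saw were the structures, the bonds that change, the level, the medium and what was asked. It saw no number of the calculation.

The step as drawn: `C[S:9]c1ccccc1F.C[C:7](=[O:2])[O:1][OH:8]>>C[S@:9](c1ccccc1F)=[O:8].C[C:7]([OH:2])=[O:1]`.

The step drawn here, read from left to right, is an oxidation of a sulfide or thiophene at sulfur by a peracid. The barrier is computed for the neutral sulfide and the neutral peracid in the gas phase, so it gives no rate, and this step alone does not show how a sulfide compares with its sulfoxide.

Partner A is `C[S:9]c1ccccc1F`, which bears S9, and partner B is `C[C:7](=[O:2])[O:1][OH:8]`, which bears O1, O2, H8, C7 and O8. Reading the left side: S9 carries a methyl group and a benzene ring, and the fluorine stands on the ring carbon next to the one bonded to S9. In the other molecule, C7 bears a methyl group, a double bond to O2 and a single bond to O1. O1 is linked on to O8, and O8 carries H8. Reading the right side: O8 now sits on S9, the former H8 sits on O2, and O1 has its double bond to C7. Two bonds form, S9-O8 and H8-O2, and two break, O8-H8 and O8-O1. O1-C7 rises to a double bond and C7-O2 drops to a single bond.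

The forecaster pictured the lone pair on S9 attacking O8 and the weak O8-O1 bond breaking toward O1. It reasoned that the aryl ring and the ortho fluorine would make S9 a somewhat weaker donor and raise the barrier a little. The forecaster thought the acyl group would polarize the peroxide and make O8 a good electrophilic oxygen. The forecaster assumed that the shift of H8 over to O2 would lower the cost of breaking O8-O1. Bringing two molecules together should add an entropic penalty on top of the electronic barrier. The forecaster concluded with a figure for the barrier in free energy.

The forecaster expected an early transition state because the reaction should be strongly exergonic and the sulfur soft and polarizable. At that point O8-O1 should be stretched moderately beyond its normal length. S9-O8 should still be long, well beyond its final sulfoxide value.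

Now the calculation. Unless something else is named, barriers are counted from the separated molecules and given in free energy (low modes after Grimme, 1 M), in the gas phase, at B3LYP-D3(BJ)/def2-SVP.

How high is the step? In electronic energy the calculation gives a barrier of 5.1 kcal/mol in electronic energy above the separated molecules at B3LYP-D3(BJ)/def2-SVP in the gas phase. In free energy the step comes to a barrier of 16.0 kcal/mol in free energy (low modes after Grimme, 1 M) above the separated molecules at B3LYP-D3(BJ)/def2-SVP in the gas phase. The blind forecast of 22.0 kcal/mol for the barrier in free energy (low modes after Grimme, 1 M) above the separated molecules at B3LYP-D3(BJ)/def2-SVP in the gas phase lies 6.0 kcal/mol over the calculated value.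

Across the whole step there is a reaction energy that comes to -29.6 kcal/mol in free energy (low modes after Grimme, 1 M) between the separate, relaxed molecules of the two sides at B3LYP-D3(BJ)/def2-SVP in the gas phase.

Next, what it costs each partner to reach the saddle-point shape. The electronic distortion energy of partner B at B3LYP-D3(BJ)/def2-SVP in the gas phase, 28.1 kcal/mol, is larger than that of partner A, 0.6 kcal/mol. Against that stands an electronic interaction energy of -23.7 kcal/mol between the two distorted partners at the transition state at B3LYP-D3(BJ)/def2-SVP in the gas phase.

On the orbitals, the calculation has the HOMO of partner A at -6.1 eV and the LUMO of partner B at -0.4 eV. The gap from the HOMO of partner B to the LUMO of partner A, 7.0 eV, is larger than the gap from the HOMO of partner A to the LUMO of partner B, 5.7 eV.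

Now the geometry at the saddle point, bond by bond. The optimised structure has S9-O8 measuring 2.13 Å at the transition state. The forecast of 2.05 Å for S9-O8 is 0.08 Å shorter than the calculated value and counts as a hit. Beside that stands S9-O8 measuring 1.53 Å at the product end of the path.

The peroxide link starts from O8-O1 measuring 1.43 Å at the reactant end of the path and stands at O8-O1 measuring 1.85 Å at the transition state. The forecast of 1.88 Å for O8-O1 is 0.03 Å longer than the calculated value and counts as a hit.

Around H8 the path starts from O8-H8 measuring 0.99 Å at the reactant end of the path and arrives at O8-H8 measuring 1.00 Å at the transition state. H8-O2 at the transition state, 1.67 Å, is longer than O8-H8, 1.00 Å.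

Then the electrons. By bond order is meant the Wiberg bond order in the IAO basis, by charge the IAO charge. S9 has 0.14 e on S9 at the reactant end of the path, against 0.47 e on S9 at the transition state. O8 has -0.34 e on O8 at the reactant end of the path, against -0.46 e on O8 at the transition state. Between the molecules, partner A has given up 0.45 e of charge at the transition state, and partner B has taken up 0.45 e of charge at the transition state.

The bonds at the saddle point: the bond order of O8-H8 at the transition state, 0.72, is larger than that of O8-O1, 0.49. For the two forming bonds, the bond order of H8-O2 at the transition state, 0.14, is smaller than that of S9-O8, 0.46. Around C7 the structure shows a bond order of 1.34 for O1-C7 at the transition state and a bond order of 1.56 for C7-O2.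

How far has each bond come? S9-O8 has covered 40% of the way to its product bond order, and O8-O1 has covered 50% of the way to its product bond order. On the hydrogen side, H8-O2 has covered 14% of the way to its product bond order, and O8-H8 has covered 6% of the way to its product bond order. The four forming and breaking bonds have made 27% of their change in bond order on average. The blind forecast that the transition state would be early holds: the transition state is early. A basis as small as def2-SVP describes oxidised sulfur poorly. On the same geometries the more reliable ωB97M-V/def2-TZVP gives this step a reaction energy of -42.9 kcal/mol in free energy. ωB97M-V/def2-TZVP also gives this step an electronic barrier of 16.6 kcal/mol, though it may overshoot there.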